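Look at the drawing with me: `[CH:2]#[N+:6][NH-:1].CS(=O)(=O)/[CH:7]=[CH:5]/C>>CS(=O)(=O)[C@H:7]1[CH:2]=[N:6][NH:1][C@@H:5]1C`. What sits on the reacting atoms? On the left stands a chain of three atoms, C2, N6 and N1. C2 carries one hydrogen and a triple bond to N6, N6 bears a formal plus charge, and N1 carries one hydrogen and a formal minus charge. Nothing else is attached to this chain. The second partner is an alkene with a different group on each carbon: C7 holds a methylsulfonyl group, C5 holds a methyl group, and each of the two carbons carries one hydrogen. The double bond is drawn trans, with those two groups on opposite sides.

Now read the product. Where has each atom gone? C2 is bonded to C7, the carbon with the sulfonyl group, and N1 is bonded to C5, the carbon with the methyl group. So the two ends of the chain have met the two ends of the double bond, and a five-membered ring closes, with C7, C2, N6, N1 and C5 in that order around it.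

Which bonds change as drawn? C2-C7 forms, and N1-C5 forms in the same step. C2-N6 is drawn triple on the left and double on the right. C7-C5 drops to a single bond. N6-N1 is drawn as a single bond on both sides. The formal charges are gone from the product: N6 and N1 carry none as drawn. C7 and C5 are stereocentres there, and each still holds its hydrogen.

And the saddle point between these structures? There the reacting atoms form a ring of five atoms. How high is the pass to it?

No structure was relaxed in a solvent: each number there rests on single points at the gas-phase geometries and is set against the gas phase; energies are electronic, at B3LYP-D3(BJ)/def2-SVP, the barrier counted from the complex of the two partners; 0.5 kcal/mol or less counts as about the same. The calculation finds a barrier of 9.5 kcal/mol in the gas phase for this step. In acetonitrile the conductor-like model leaves the barrier unchanged to the tenth of a kcal/mol and SMD raises it by 0.1 kcal/mol: both count as about the same as in the gas phase. In toluene the conductor-like model leaves the barrier unchanged to the tenth of a kcal/mol and SMD lowers it by 0.1 kcal/mol: both count as about the same as in the gas phase. In the conductor-like model the barrier comes out about the same in acetonitrile and in toluene: 0.0 kcal/mol apart. Charges are IAO charges. The labelled atoms are C2, N6 and N1 of the chain and C7 and C5 of the alkene, and at them C2-C7 and N1-C5 form, C2-N6 goes from triple to double as drawn, and C7-C5 drops to a single bond. The labelled atoms bear 0.20 e less charge, whatever its sign, at the transition state than at the reactant end of the path. Of every 100 steps computed alike whose labelled atoms bear over 0.10 e less charge, signs aside, at the transition state, acetonitrile in the conductor-like model lowers the barrier in 31, leaves it about the same in 37 and raises it in 32: this step is one of the 37 with about the same barrier; in SMD acetonitrile leaves this step's barrier about the same.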